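`C[N-:2][N+:5]#[C:7]C(F)(F)F.C[C:6](C)=[N:9]CC#N`

Five atoms, N2, N5, C7, N9 and C6, make up the ring in which the bonds change: `C[N-:2][N+:5]#[C:7]C(F)(F)F.C[C:6](C)=[N:9]CC#N>>C[N:2]1[N:5]=[C:7](C(F)(F)F)[N:9](CC#N)[C:6]1(C)C`. The step drawn here, read from left to right, is a 1,3-dipolar cycloaddition of a nitrile imine to an imine.

The nitrile imine is `C[N-:2][N+:5]#[C:7]C(F)(F)F`: a chain of three atoms, N2, N5 and C7, drawn with a formal negative charge on N2, a formal positive charge on N5 and a triple bond between N5 and C7. A methyl group sits on N2 and a trifluoromethyl group sits on C7. The imine is `C[C:6](C)=[N:9]CC#N`, with its double bond between C6 and N9. Two methyl groups sit on C6. N9 carries a cyanomethyl group, a methylene carbon bearing the cyano group.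

The product is one neutral molecule, `C[N:2]1[N:5]=[C:7](C(F)(F)F)[N:9](CC#N)[C:6]1(C)C`, a five-membered ring with no formal charges. Two bonds are new in it. C7-N9 forms, joining the carbon with the trifluoromethyl group to the nitrogen with the cyanomethyl group. N2-C6 forms, joining the nitrogen with the methyl group to the carbon with the two methyl groups. N9-C6 drops to a single bond. C7-N5 is triple in the nitrile imine and double in the product, where it is the one double bond of the ring. N2 and N9 each end up neutral with three single bonds, and C6 ends up with four single bonds.

For both reaction energies the reactant side's energy is taken off the product side's: a difference between the separate, relaxed molecules of the two sides; in this class two molecules become one; everything here is at B3LYP-D3(BJ)/def2-SVP in the gas phase, the geometries and harmonic frequencies too; free energies are for ideal gases at 298.15 K, each species at 1 atm. The electronic reaction energy of this step, -63.1 kcal/mol, becomes -41.5 kcal/mol in free energy: the correction amounts to +21.6 kcal/mol. +18.3 kcal/mol is the entropy term by itself: two freely moving molecules have become one, which trades translation and rotation for vibration; beside the entropy term stands +3.3 kcal/mol of zero-point energy and thermal enthalpy. Across all classes, over 22,021 computed steps in which two molecules become one (none larger than 28 non-hydrogen atoms), the middle one of the corrections is +18.1 kcal/mol; four in five stay between +16.1 kcal/mol and +19.7 kcal/mol; for a step whose class is not counted, that gives: electronic reaction energy plus 18.1 kcal/mol, margin 2.0 kcal/mol. That margin comes from the classes counted, most of them cycloadditions, and does not hold for every class: many steps that join two molecules add only about 15 kcal/mol. For the 49 steps counted in this class alone the correction has a median of +19.2 kcal/mol and spans +18.1 kcal/mol to +20.5 kcal/mol in four cases of five; the step told here stands over that range. For a further step of the class: add 19.2 kcal/mol to its electronic reaction energy to obtain the one in free energy; margin 1.3 kcal/mol (how far that range reaches from its median); both margins are on the correction between the two kinds of energy, neither on the level's own error. The coarser rule, worked on this step, gives -45.0 kcal/mol where the calculation has -41.5 kcal/mol: 3.5 kcal/mol apart, outside the coarser rule's margin of 2.0 kcal/mol. The class's rule on this step: -63.1 kcal/mol plus 19.2 kcal/mol gives -43.9 kcal/mol, 2.4 kcal/mol from the computed -41.5 kcal/mol, outside the class's margin of 1.3 kcal/mol; of the two the class's rule lands nearer.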